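`C[Se@:7](=[O:8])[CH:2]1CCC(C(F)(F)F)(C(F)(F)F)C[CH2:9]1`

Start at the selenium atom, Se7, and you will see that it carries three groups: a methyl group, the oxygen O8 and the ring carbon C2. The ring has six carbon atoms. Right beside C2 in that ring stands C9, and one of the hydrogens on C9 is H9. Between C9 and the ring carbon with the two trifluoromethyl groups you find one methylene group. Those two trifluoromethyl groups sit on an atom that none of the changing bonds touches.

Here is the step as drawn: `C[Se@:7](=[O:8])[CH:2]1CCC(C(F)(F)F)(C(F)(F)F)C[CH2:9]1>>C[Se:7][OH:8].FC(F)(F)C1(C(F)(F)F)CC[CH:2]=[CH:9]C1`

As drawn, from left to right, this step is a selenoxide syn elimination.

Now compare the two sides. You can see that C2-Se7 breaks, H9-C9 breaks and H9-O8 forms. The selenium leaves the ring with its methyl group and with O8, and O8 now carries the former H9. The link between selenium and oxygen, drawn double on the left, is drawn single on the right. C9-C2 rises to a double bond.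

You have the bonds; now you need the calculation. Two conventions hold for all that comes: unless something else is named, an energy here is an electronic energy at B3LYP-D3(BJ)/def2-SVP in the gas phase and a barrier is counted from the minimum at the reactant end of the path. As for the bonds, by bond order is meant the Wiberg bond order in the IAO basis.

Take H9-O8, H9-C9 and C2-Se7: what lengths and bond orders do they show on the climb? In the calculation, once 25% of the stretch of the path in which the bonds change lies behind, the electronic energy at B3LYP-D3(BJ)/def2-SVP in the gas phase has come to 13.0 kcal/mol above the minimum at the reactant end of the path; H9-O8 measures 1.73 Å (bond order 0.11), H9-C9 measures 1.12 Å (0.81), C2-Se7 measures 2.38 Å (0.65).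

Keep your eye on H9, the atom that passes from C9 to O8. Where does the transition state lie? The transition state is reached at 47% of the stretch of the path in which the bonds change.

How do H9-C9 and H9-O8 compare there? H9-C9 and H9-O8 are about equally far along at the transition state.

And what is its position by the bond changes as a whole? Judged by how far the bond changes have come at the transition state, 45% on average (under 40% early, over 60% late), the transition state is central; the per cent of the stretch says where it lies on the way, which is another measure. The path runs in one stage.

How high is the top? The calculation arrives at a barrier that comes to 19.4 kcal/mol in electronic energy above the minimum at the reactant end of the path at B3LYP-D3(BJ)/def2-SVP in the gas phase; beside it stands a barrier that comes to 26.1 kcal/mol in electronic energy above the minimum at the reactant end of the path at ωB97M-V/def2-TZVP//B3LYP-D3(BJ)/def2-SVP in the gas phase.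

On the far side of the top, what bond orders remain in H9-C9 and C2-Se7? The computed path tells you that once 98% of the stretch of the path in which the bonds change lies behind, the electronic energy at B3LYP-D3(BJ)/def2-SVP in the gas phase has come to 1.5 kcal/mol above the minimum at the reactant end of the path; H9-O8 measures 0.98 Å (bond order 0.80), H9-C9 measures 1.91 Å (0.06), C2-Se7 measures 2.85 Å (0.08).

The point at 98% of that stretch is not the path's end: its energy stands 8.9 kcal/mol above the minimum at the product end of the path. Overall the step has a reaction energy that comes to -7.4 kcal/mol in electronic energy between the minima at the two ends of the path at B3LYP-D3(BJ)/def2-SVP in the gas phase.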